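`FC(F)[C:7]#[N+:6][S-:2].CO/[CH:5]=[CH:4]/C=O>>CO[C@H:5]1[C:7](C(F)F)=[N:6][S:2][C@@H:4]1C=O`

`FC(F)[C:7]#[N+:6][S-:2].CC/[CH:5]=[CH:4]/C=O>>CC[C@H:5]1[C:7](C(F)F)=[N:6][S:2][C@@H:4]1C=O`

The two reactions shown share their class: either one, taken from left to right as drawn, is a 1,3-dipolar cycloaddition of a nitrile sulfide to an alkene.

One group is swapped between the two structures: the methoxy member has a methoxy group on C5 where the ethyl member has an ethyl group. On the left-hand side of each reaction stand two separate molecules. One is the nitrile sulfide, a chain of S2, N6 and C7 with a difluoromethyl group on C7, drawn with a positive charge on N6 and a negative charge on S2. The other is the alkene, with C5 doubly bonded to C4 and a carbonyl group on C4. On the right-hand side stands one molecule, built around a five-membered ring. For the methoxy member and the ethyl member alike, the right-hand side has two new bonds, C7-C5 and S2-C4. C5-C4 drops to a single bond, and C7-N6, triple on the left, is drawn double on the right. The two formal charges are gone. The varied group sits directly on C5, an atom whose bonds change, on both sides of the reaction: attached through its oxygen in the methoxy member and through its methylene carbon in the ethyl member. On the right-hand side, C5 is a ring carbon bonded to C7 and C4.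

Gas phase and electronic energy are common to the four reaction energies; the structures of reactants and products were optimised once, at B3LYP-D3(BJ)/def2-SVP, and both levels use them; lower means more negative or less positive, and a lower member is named only where the two differ by more than 1.0 kcal/mol; right-hand side less left-hand side, taken between the separate, relaxed molecules of the two sides: that is either member's reaction energy. At B3LYP/def2-SVP, -30.9 kcal/mol is computed as the reaction energy of the methoxy member, -39.4 kcal/mol as that of the ethyl member: a difference of 8.5 kcal/mol, and the ethyl member lies lower. Taken at B3LYP-D3(BJ)/def2-SVP, the reaction energy is -39.4 kcal/mol in the methoxy member's case and -49.7 kcal/mol in the ethyl member's, so that the ethyl member lies 10.3 kcal/mol lower. Subtracting the methoxy member's reaction energy from the ethyl member's gives the energy of a formal exchange: the ethyl member's reaction forwards, the methoxy member's backwards. Between B3LYP/def2-SVP and B3LYP-D3(BJ)/def2-SVP the shifts in reaction energy are -8.5 kcal/mol for the methoxy member, -10.3 kcal/mol for the ethyl member: the difference goes from -8.5 kcal/mol to -10.3 kcal/mol, a change of 1.8 kcal/mol. From 638 reactions of this class 1,143 pairs were formed and counted: this change of level shifts a reaction energy by 10.1 kcal/mol and the difference within a pair by 0.8 kcal/mol, median sizes; in eight pairs out of ten the difference changes by at most 1.9 kcal/mol; of 887 pairs with a lower member at B3LYP/def2-SVP, that member is still the lower at B3LYP-D3(BJ)/def2-SVP in 799, the other one in 6, and the call is too close in 82; this pair was itself counted for the class. If a further pair from the class is to be judged, estimate the difference at B3LYP-D3(BJ)/def2-SVP by the one at B3LYP/def2-SVP; eight times out of ten the two lie within 1.9 kcal/mol; the lower member stays the lower in 799 of 887 pairs that can be ranked; for a single reaction energy the median shift is 10.1 kcal/mol: at least twice a difference's 0.8 kcal/mol; whether either level is right in itself, these counts do not say. The rule, applied to this pair, misses by 1.8 kcal/mol, within the 1.9 kcal/mol allowed; and the ethyl member keeps the lower reaction energy from B3LYP/def2-SVP to B3LYP-D3(BJ)/def2-SVP.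

How often such an estimate holds was counted on some computed cases of the class; for further cases it may hold less often.

The reaction energies are better taken from ωB97M-V/def2-TZVP, which on the same geometries gives -48.1 kcal/mol for the methoxy member and -57.2 kcal/mol for the ethyl member.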